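`C/[CH:7]=[CH:4]/[CH:3]=[CH:5]/C=O.c1coc([CH:2]=[O:9])n1`

The bonds to be made are C5-C2 and C7-O9, as the reaction drawn here requires: `C/[CH:7]=[CH:4]/[CH:3]=[CH:5]/C=O.c1coc([CH:2]=[O:9])n1>>C[C@H:7]1[CH:4]=[CH:3][C@@H:5](C=O)[C@@H:2](c2ncco2)[O:9]1`. The step drawn here, read from left to right, is a hetero-Diels-Alder reaction of a diene with a heterodienophile. No bond breaks outright. In the aldehyde, C2-O9 drops to a single bond. In the chain of the diene, C5-C3 drops to a single bond, C4-C7 drops to a single bond, and C3-C4 rises to a double bond. The atoms O9, C2, C5, C3, C4 and C7 make up the new ring of six atoms. In the product as drawn, C7 carries the methyl group, C5 the formyl group and C2 the oxazole ring, and all three carbons are stereocentres. The calculated transition state is endo, with the formyl group on C5 s-cis to the C5-C3 double bond.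

How high does that transition state lie above the separated molecules? How much does the number move when the same geometries are taken to other levels? And where does the path end?

A height means little until its terms are named. The setting, unless another is named: electronic energy, ωB97M-V/def2-TZVP//B3LYP-D3(BJ)/def2-SVP, the gas phase, with a barrier measured from the separated molecules. For the endo saddle point, the calculation gives a barrier of 21.5 kcal/mol above the separated molecules, in electronic energy at ωB97M-V/def2-TZVP//B3LYP-D3(BJ)/def2-SVP in the gas phase. That same saddle point carries several heights, and the barrier in electronic energy above the separated molecules in the gas phase, always with the saddle point and the minima on both sides as optimised at B3LYP-D3(BJ)/def2-SVP, comes to 15.8 kcal/mol at B3LYP-D3(BJ)/def2-SVP, 27.3 kcal/mol at B3LYP/6-31G(d), 23.0 kcal/mol at ωB97X-D/6-311+G(d,p), 24.7 kcal/mol at ωB97X-D/def2-TZVP and 21.5 kcal/mol at ωB97M-V/def2-TZVP.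

The reference for a shift is the level of the geometry itself. Set against B3LYP-D3(BJ)/def2-SVP, B3LYP/6-31G(d)//B3LYP-D3(BJ)/def2-SVP raises the barrier, counted from the separated molecules, by 11.5 kcal/mol; both barriers are in electronic energy in the gas phase. Likewise, set against B3LYP-D3(BJ)/def2-SVP, ωB97X-D/6-311+G(d,p)//B3LYP-D3(BJ)/def2-SVP raises the barrier, counted from the separated molecules, by 7.2 kcal/mol; both barriers are in electronic energy in the gas phase. On the same reference, set against B3LYP-D3(BJ)/def2-SVP, ωB97X-D/def2-TZVP//B3LYP-D3(BJ)/def2-SVP raises the barrier, counted from the separated molecules, by 8.9 kcal/mol; both barriers are in electronic energy in the gas phase.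

The path ends at the closed ring of the product. The step has a reaction energy that comes to -12.5 kcal/mol between the minima at the two ends of the path, in electronic energy at B3LYP-D3(BJ)/def2-SVP in the gas phase. The same step has a reaction energy that comes to -18.7 kcal/mol between the minima at the two ends of the path, in electronic energy at ωB97M-V/def2-TZVP//B3LYP-D3(BJ)/def2-SVP in the gas phase.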